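`C[C:8]#[N+:9][CH-:2]/[C:7](C)=[C:5](/Cl)[CH3:6]`

The bonds we have to deal with are H6-C6, which breaks, and H6-C8, which forms, in the step we put on the board: `C[C:8]#[N+:9][CH-:2]/[C:7](C)=[C:5](/Cl)[CH3:6]>>C/[CH:8]=[N:9]/[CH:2]=[C:7](/C)[C:5](Cl)=[CH2:6]`. The step drawn here, read from left to right, is a [1,6] shift of hydrogen from a methyl group, cis to the dipole on the far carbon of the vinyl group, to the nitrile carbon of a C-vinyl nitrile ylide, giving a 2-azatriene. Let us read the structure. C6 is the methyl carbon on C5, and C5 also bears the chlorine. C8 is the carbon triple-bonded to N9, which carries the formal positive charge, while C2 carries the formal negative charge. In the same step, C6-C5 rises to a double bond, C7-C2 rises to a double bond, C5-C7 drops to a single bond, and C8-N9 drops to a double bond.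

How high is the climb for H6 on its way from C6 to C8? Which of several numbers do we mean when we say the barrier, and from where do we count it?

We fix our terms before we quote anything: here the level is ωB97M-V/def2-TZVP//B3LYP-D3(BJ)/def2-SVP in the gas phase, energies are told in electronic energy and a barrier is measured from the reactant at its lowest located minimum, save where something else is named. On that footing, the hydrogen shift has a barrier that comes to 14.8 kcal/mol in electronic energy above the reactant at its lowest located minimum at ωB97M-V/def2-TZVP//B3LYP-D3(BJ)/def2-SVP in the gas phase. Now we walk through the kinds of energy, one rung at a time. The next rung is a barrier that comes to 12.5 kcal/mol in electronic energy with zero-point energy above the reactant at its lowest located minimum at ωB97M-V/def2-TZVP//B3LYP-D3(BJ)/def2-SVP in the gas phase. Then we come to a barrier that comes to 11.6 kcal/mol in enthalpy above the reactant at its lowest located minimum at ωB97M-V/def2-TZVP//B3LYP-D3(BJ)/def2-SVP in the gas phase. The rung after that is a barrier that comes to 14.0 kcal/mol in free energy (harmonic, 1 atm) above the reactant at its lowest located minimum at ωB97M-V/def2-TZVP//B3LYP-D3(BJ)/def2-SVP in the gas phase. Going from electronic energy to free energy (harmonic, 1 atm) at B3LYP-D3(BJ)/def2-SVP in the gas phase moves the barrier, counted from the reactant at its lowest located minimum, by 0.8 kcal/mol: the two values count as about the same. Turning to the low modes, we arrive at a barrier that comes to 13.6 kcal/mol in free energy (low modes after Grimme, 1 atm) above the reactant at its lowest located minimum at ωB97M-V/def2-TZVP//B3LYP-D3(BJ)/def2-SVP in the gas phase.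

One choice remains on this ladder. The standard state of a free energy tells us which pressure or concentration each species is taken to have when that free energy is quoted. With the harmonic treatment, the new standard state gives a barrier that comes to 14.0 kcal/mol in free energy (harmonic, 1 M) above the reactant at its lowest located minimum at ωB97M-V/def2-TZVP//B3LYP-D3(BJ)/def2-SVP in the gas phase. With the Grimme treatment, we write down a barrier that comes to 13.6 kcal/mol in free energy (low modes after Grimme, 1 M) above the reactant at its lowest located minimum at ωB97M-V/def2-TZVP//B3LYP-D3(BJ)/def2-SVP in the gas phase.

Now the starting point of the count. We have one molecule here. The minimum at the reactant end of the path is a starting point of its own, and from there the calculation gives a barrier that comes to 13.4 kcal/mol in electronic energy above the minimum at the reactant end of the path at ωB97M-V/def2-TZVP//B3LYP-D3(BJ)/def2-SVP in the gas phase.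

Where does the step lead? The step has a -17.6 kcal/mol reaction energy in electronic energy between the minima at the two ends of the path at B3LYP-D3(BJ)/def2-SVP in the gas phase. It also has a -23.2 kcal/mol reaction energy in electronic energy between the minima at the two ends of the path at ωB97M-V/def2-TZVP//B3LYP-D3(BJ)/def2-SVP in the gas phase.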